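`CS[C:2]([O:7][CH2:8][C:6](c1ncco1)=[CH2:9])=[S:5]`

C2 bears a methylthio group, and it is double-bonded to S5 and single-bonded to O7. O7 is bonded to the methylene C8, and C8 to C6. C6 bears an oxazole ring and the terminal methylene C9. The step as drawn: `CS[C:2]([O:7][CH2:8][C:6](c1ncco1)=[CH2:9])=[S:5]>>CS[C:2](=[O:7])[S:5][CH2:9][C:6](c1ncco1)=[CH2:8]`. S5-C9 forms and O7-C8 breaks. C2-O7 rises to a double bond and S5-C2 drops to a single bond. C8-C6 rises to a double bond and C6-C9 drops to a single bond. As drawn, from left to right, this step is a concerted [3,3] rearrangement of an O-allylic thiono compound to the S-allylic thiolo compound. At the saddle point the reacting atoms form a ring of six atoms, in a chair.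

The forecaster reasoned that the new carbon-oxygen double bond should outweigh the carbon-sulfur double bond it replaces, and that the two single bonds exchanged should roughly cancel, though this second premise is probably mistaken, as a carbon-oxygen single bond is usually markedly stronger than a carbon-sulfur one. On the forecaster's reasoning, the step should therefore run clearly downhill. The forecaster thought of S5 as a soft, polarizable nucleophile and of the allylic O7-C8 bond as weakened by the neighbouring alkene. It reasoned that the oxazole ring on C6 might stabilise partial positive character there and so ease the barrier, mistaking C6 for a site of that charge, which in an allyl unit lies on the end carbons, here C8 and C9. The forecaster assumed a thermally allowed and concerted path.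

Now the height of the saddle point. Energies are given in electronic energy at ωB97M-V/def2-TZVP//B3LYP-D3(BJ)/def2-SVP in the gas phase, unless something else is named, and a barrier is counted from the reactant at its lowest located minimum. The calculation gives a barrier of 29.3 kcal/mol in electronic energy above the reactant at its lowest located minimum at ωB97M-V/def2-TZVP//B3LYP-D3(BJ)/def2-SVP in the gas phase. The blind forecast of 24.0 kcal/mol for the barrier in electronic energy above the reactant at its lowest located minimum at ωB97M-V/def2-TZVP//B3LYP-D3(BJ)/def2-SVP in the gas phase came out 5.3 kcal/mol too low.

Next, the kind of energy. Zero-point energy brings a barrier of 27.8 kcal/mol in electronic energy with zero-point energy above the reactant at its lowest located minimum at ωB97M-V/def2-TZVP//B3LYP-D3(BJ)/def2-SVP in the gas phase. On the geometry side, going from electronic energy to electronic energy with zero-point energy at B3LYP-D3(BJ)/def2-SVP in the gas phase lowers the barrier, counted from the reactant at its lowest located minimum, by 1.5 kcal/mol. Enthalpy brings a barrier of 27.6 kcal/mol in enthalpy above the reactant at its lowest located minimum at ωB97M-V/def2-TZVP//B3LYP-D3(BJ)/def2-SVP in the gas phase. Likewise, going from electronic energy to enthalpy at B3LYP-D3(BJ)/def2-SVP in the gas phase lowers the barrier, counted from the reactant at its lowest located minimum, by 1.7 kcal/mol. Free energy comes next, with a barrier of 28.6 kcal/mol in free energy (harmonic, 1 atm) above the reactant at its lowest located minimum at ωB97M-V/def2-TZVP//B3LYP-D3(BJ)/def2-SVP in the gas phase. Here, going from electronic energy to free energy (harmonic, 1 atm) at B3LYP-D3(BJ)/def2-SVP in the gas phase moves the barrier, counted from the reactant at its lowest located minimum, by 0.7 kcal/mol, which counts as about the same.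

The treatment of low modes after Grimme gives each vibration an entropy between that of a harmonic oscillator and that of a free rotor, the softer vibrations sitting closer to the rotor, while zero-point energy and enthalpy stay harmonic. That treatment gives a barrier of 28.3 kcal/mol in free energy (low modes after Grimme, 1 atm) above the reactant at its lowest located minimum at ωB97M-V/def2-TZVP//B3LYP-D3(BJ)/def2-SVP in the gas phase. Changing the standard state brings a barrier of 28.6 kcal/mol in free energy (harmonic, 1 M) above the reactant at its lowest located minimum at ωB97M-V/def2-TZVP//B3LYP-D3(BJ)/def2-SVP in the gas phase. With the Grimme treatment it brings a barrier of 28.3 kcal/mol in free energy (low modes after Grimme, 1 M) above the reactant at its lowest located minimum at ωB97M-V/def2-TZVP//B3LYP-D3(BJ)/def2-SVP in the gas phase.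

Then the level of theory. Keeping the geometries, the barrier in electronic energy above the reactant at its lowest located minimum in the gas phase, always with the saddle point and the minima on both sides as optimised at B3LYP-D3(BJ)/def2-SVP, comes to 25.2 kcal/mol at B3LYP-D3(BJ)/def2-SVP, 30.6 kcal/mol at M06-2X/6-31G(d), 29.3 kcal/mol at ωB97X-D/6-311+G(d,p), 31.7 kcal/mol at ωB97X-D/def2-SVP and 29.3 kcal/mol at ωB97M-V/def2-TZVP. Taken singly, going from B3LYP-D3(BJ)/def2-SVP to M06-2X/6-31G(d)//B3LYP-D3(BJ)/def2-SVP, in electronic energy in the gas phase, raises the barrier, counted from the reactant at its lowest located minimum, by 5.4 kcal/mol. In the same way, going from B3LYP-D3(BJ)/def2-SVP to ωB97X-D/6-311+G(d,p)//B3LYP-D3(BJ)/def2-SVP, in electronic energy in the gas phase, raises the barrier, counted from the reactant at its lowest located minimum, by 4.1 kcal/mol. Third of these, going from B3LYP-D3(BJ)/def2-SVP to ωB97X-D/def2-SVP//B3LYP-D3(BJ)/def2-SVP, in electronic energy in the gas phase, raises the barrier, counted from the reactant at its lowest located minimum, by 6.5 kcal/mol.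

Where does the step lead? It shows a reaction energy of -10.9 kcal/mol in electronic energy between the minima at the two ends of the path at ωB97M-V/def2-TZVP//B3LYP-D3(BJ)/def2-SVP in the gas phase. It also carries a reaction energy of -9.7 kcal/mol in electronic energy between the minima at the two ends of the path at B3LYP-D3(BJ)/def2-SVP in the gas phase. The calculation adds a reaction energy of -16.4 kcal/mol in electronic energy between the separate, relaxed molecules of the two sides at ωB97M-V/def2-TZVP//B3LYP-D3(BJ)/def2-SVP in the gas phase. The blind forecast of -15.0 kcal/mol for the reaction energy in electronic energy between the separate, relaxed molecules of the two sides at ωB97M-V/def2-TZVP//B3LYP-D3(BJ)/def2-SVP in the gas phase came out 1.4 kcal/mol too high, which counts as a hit.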